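A terminal alkyne and a sulfenic acid stand on the left of `COCC[C:5]#[CH:6].C[S:9][OH:3]>>COCC[C:5](=[CH2:6])[S@:9](C)=[O:3]`, and the groups at their reacting atoms can be read directly.

The step drawn here, read from left to right, is a syn addition of a sulfenic acid to an alkyne over five centres, giving the vinyl sulfoxide.

In the alkyne `COCC[C:5]#[CH:6]`, C5 carries a methoxyethyl chain and C6, the terminal carbon, carries a single hydrogen. In the acid `C[S:9][OH:3]`, S9 carries a methyl group and O3, and O3 carries H3. O3-H3 breaks, C6-H3 forms and C5-S9 forms. C6-C5, a triple bond in the alkyne, is a double bond in the product. In `[CH2:6]=[C:5](CCOC)[S@:9](C)=[O:3]`, C5 bears S9 and the chain, C6 is a methylene end with two hydrogens, and S9 bears a methyl group, C5 and a doubly bonded O3, with its configuration drawn.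

In the steps of this class two molecules meet at the saddle point; either barrier is a height above the separated molecules; energies, harmonic frequencies and geometries are from B3LYP-D3(BJ)/def2-SVP, gas phase.

Zero-point energy is what a molecule's vibrations keep at absolute zero; a barrier takes in its change from starting point to saddle point.

This step has an electronic barrier of 8.2 kcal/mol; with zero-point energy it stands at 6.8 kcal/mol: a correction of -1.4 kcal/mol.

The class is counted over 338 steps: their median correction is -1.3 kcal/mol, and four in five of them fall between -1.6 kcal/mol and -0.7 kcal/mol; the step told here lies inside that range.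

For a further step of the class: its electronic barrier less 1.3 kcal/mol, margin 0.6 kcal/mol: enough in at least four of five counted steps.

Here: 8.2 kcal/mol less 1.3 kcal/mol leaves 6.9 kcal/mol, against 6.8 kcal/mol computed: 0.1 kcal/mol apart, inside the margin.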